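Student: In `C[NH:5][CH2:3][NH:6][CH:1]=O`, how does the formyl group get from one nitrogen to the other, and what does that cost?

Tutor: Begin with the ring of four atoms in which everything happens: C1, N6, C3 and N5. With labels the molecule is `C[NH:5][CH2:3][NH:6][CH:1]=O`. C1 is the formyl carbon and it is bonded to N6. N6 is bonded to the methylene carbon C3, and C3 is bonded to N5, the nitrogen that carries the methyl group. The one side of the ring that is open in the reactant is the one between N5 and C1. The whole change is `C[NH:5][CH2:3][NH:6][CH:1]=O>>[NH:6]=[CH2:3].C[NH:5][CH:1]=O`.

Read the bonds off the two sides. N5-C1 forms. N6-C1 breaks, and C3-N5 breaks as well. C3-N6 rises to a double bond. What comes out is the imine `[CH2:3]=[NH:6]` and the formamide `CNC=O`, so the formyl carbon has exchanged one nitrogen for the other while the methylene carbon stays with N6.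

That leaves three questions. Does C1 let go of N6 while it takes hold of N5, or does one of these events wait for the other? Where on the path does the transition state lie? And how high is it?

Two conventions are needed for what comes next. For the energies, unless something else is named, an energy here is an electronic energy at B3LYP-D3(BJ)/def2-SVP in the gas phase, and a barrier is counted from the minimum at the reactant end of the path. For the bonds, the bond orders are of Wiberg's kind, in the IAO basis and the charges are IAO charges.

Now walk along the path from the reactant end. Look at the open side of the ring and at the two bonds that are to break: at 1% of the stretch of the path in which the bonds change the electronic energy at B3LYP-D3(BJ)/def2-SVP in the gas phase is 24.2 kcal/mol above the minimum at the reactant end of the path, with N5-C1 at 2.44 Å (bond order 0.02), N6-C1 at 1.41 Å (1.08), C3-N5 at 1.43 Å (1.04).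

The next thing to watch is the formyl carbon, which sits between its two nitrogens. On the sequence of its two bonds the calculation is clear: along the path N6-C1 and N5-C1 change together.

Then go on to the top of the path and look at the same three distances and bond orders again, now with an eye also on the bond between the methylene carbon and the methylated nitrogen. As for its position, the transition state comes at 65% of the stretch of the path in which the bonds change. There the four atoms stand like this: at 65% of the stretch of the path in which the bonds change the electronic energy at B3LYP-D3(BJ)/def2-SVP in the gas phase is 68.3 kcal/mol above the minimum at the reactant end of the path, with N5-C1 at 1.58 Å (bond order 0.78), N6-C1 at 2.02 Å (0.37), C3-N5 at 1.80 Å (0.55).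

What remains is the height. For this exchange across the ring of four atoms the path has a barrier in electronic energy above the minimum at the reactant end of the path at B3LYP-D3(BJ)/def2-SVP in the gas phase that comes to 68.3 kcal/mol. A single-point energy on the same geometries yields a barrier in electronic energy above the minimum at the reactant end of the path at ωB97M-V/def2-TZVP//B3LYP-D3(BJ)/def2-SVP in the gas phase that comes to 67.8 kcal/mol.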